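In `N#C[c:4]1[cH:6][cH:8]o[cH:9]1` the cyano group stands on C4, and C4 is bonded to C9 and to C6. The two ring carbons bonded to the ring oxygen, C9 and C8, are the ones that react: C9 is the neighbour of the cyano-bearing carbon, and C8 is the neighbour of C6, which carries hydrogen. In `COC[C:7](C)=[S:1]` C7 carries a methyl group and a methoxymethyl group and is doubly bonded to S1. The step as drawn is `N#C[c:4]1[cH:6][cH:8]o[cH:9]1.COC[C:7](C)=[S:1]>>COC[C@@:7]1(C)[C@H:9]2O[C@H:8]([CH:6]=[C:4]2C#N)[S:1]1`.

Two bonds form, C9-C7 and C8-S1. C7-S1 drops to a single bond, C4-C6 rises to a double bond, and C9-C4 and C6-C8 each drop to a single bond. The ring oxygen stays bonded to C9 and C8, and the cyano group stays on C4. The step drawn here, read from left to right, is a hetero-Diels-Alder reaction of a diene with a thiocarbonyl compound.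

The saddle point, where the reacting atoms form a ring of six atoms in an exo arrangement, and the minima on both sides were optimised at B3LYP-D3(BJ)/def2-SVP in the gas phase. The levels B3LYP/def2-SVP and M06-2X/6-311+G(d,p) enter as single points on those geometries. What does each change of level do to the barrier? How high is the barrier at each of the three levels? And what reaction energy does each of them give?

From here on, unless the sentence names something else, read every energy as electronic energy at B3LYP-D3(BJ)/def2-SVP in the gas phase and every barrier as measured from the separated molecules. The shifts come first, and the dispersion term opens them: at B3LYP-D3(BJ)/def2-SVP, in electronic energy, the D3(BJ) dispersion term lowers the barrier, counted from the separated molecules, by 10.5 kcal/mol. Next, in electronic energy in the gas phase, the change from B3LYP-D3(BJ)/def2-SVP to M06-2X/6-311+G(d,p)//B3LYP-D3(BJ)/def2-SVP raises the barrier, counted from the separated molecules, by 2.5 kcal/mol.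

As for the barriers themselves, the barrier in electronic energy above the separated molecules in the gas phase, always with the saddle point and the minima on both sides as optimised at B3LYP-D3(BJ)/def2-SVP, comes to 5.2 kcal/mol at B3LYP-D3(BJ)/def2-SVP, 15.7 kcal/mol at B3LYP/def2-SVP and 7.7 kcal/mol at M06-2X/6-311+G(d,p).

The reaction energy is a separate question, and it is taken in the same order of levels. For the step as a whole, the calculation yields a reaction energy of -12.8 kcal/mol at B3LYP-D3(BJ)/def2-SVP in the gas phase, in electronic energy, between the separate, relaxed molecules of the two sides. Beside it stand a reaction energy of -2.4 kcal/mol at B3LYP/def2-SVP//B3LYP-D3(BJ)/def2-SVP in the gas phase, in electronic energy, between the separate, relaxed molecules of the two sides and a reaction energy of -15.1 kcal/mol at M06-2X/6-311+G(d,p)//B3LYP-D3(BJ)/def2-SVP in the gas phase, in electronic energy, between the separate, relaxed molecules of the two sides.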